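Two end atoms frame this case, as drawn in `CC/[N:5]=[CH:6]/[C:7]1=[C:2]([CH3:4])CCCC1>>CC[NH:5]/[CH:6]=[C:7]1/CCCC[C:2]1=[CH2:4]`: N5, which carries an ethyl group, and C4, a methyl carbon on the ring atom C2. N5 also has a double bond to C6. C6 bears one hydrogen and links to the ring carbon C7, and C7 has a double bond to C2. H4 is one of the hydrogens of the methyl group. The carbocycle of the drawn molecule has six members.

The step drawn here, read from left to right, is a [1,5] sigmatropic shift of hydrogen from a methyl group, cis to the imine carbon and facing the lone pair of nitrogen, to the nitrogen of a 1-azadiene, giving a dienamine.

From the drawing, H4-N5 forms and H4-C4 breaks in the same step. Along the chain between them, C4-C2 rises to a double bond, C2-C7 drops to a single bond, C7-C6 rises to a double bond and C6-N5 drops to a single bond.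

How high is the saddle point of this shift? One saddle point can be quoted as several numbers, so which quantity does each of them name? How far does the figure move with the kind of energy, with the method applied to fixed geometries, and with a surrounding continuum?

As the convention for what comes next, unless something else is named, an energy here is an electronic energy at ωB97M-V/def2-TZVP on geometries from B3LYP-D3(BJ)/def2-SVP in the gas phase and a barrier is counted from the reactant at its lowest located minimum. The calculation assigns the shift a barrier of 30.9 kcal/mol above the reactant at its lowest located minimum, in electronic energy at ωB97M-V/def2-TZVP//B3LYP-D3(BJ)/def2-SVP in the gas phase.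

Zero-point energy is the next term to enter, and with it the step shows a barrier of 28.4 kcal/mol above the reactant at its lowest located minimum, in electronic energy with zero-point energy at ωB97M-V/def2-TZVP//B3LYP-D3(BJ)/def2-SVP in the gas phase. Thermal terms then bring the step to a barrier of 27.7 kcal/mol above the reactant at its lowest located minimum, in enthalpy at ωB97M-V/def2-TZVP//B3LYP-D3(BJ)/def2-SVP in the gas phase. Free energy is the next kind, and here the calculation places the step at a barrier of 29.1 kcal/mol above the reactant at its lowest located minimum, in free energy (harmonic, 1 atm) at ωB97M-V/def2-TZVP//B3LYP-D3(BJ)/def2-SVP in the gas phase.

The standard state of a free energy for a dissolved species is the chosen reference concentration at which that species is counted. With that reference in place and the low modes treated separately, the figure is a barrier of 29.1 kcal/mol above the reactant at its lowest located minimum, in free energy (low modes after Grimme, 1 M) at ωB97M-V/def2-TZVP//B3LYP-D3(BJ)/def2-SVP in the gas phase.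

What happens when the structures stay fixed and only the method for the energy is exchanged? In the calculation, one set of structures, the saddle point and the minima on both sides as optimised at B3LYP-D3(BJ)/def2-SVP, gives a barrier in electronic energy above the reactant at its lowest located minimum in the gas phase of 26.5 kcal/mol at B3LYP-D3(BJ)/def2-SVP, 24.7 kcal/mol at PBE0-D3(BJ)/def2-SVP, 29.6 kcal/mol at ωB97X-D/6-311+G(d,p), 29.9 kcal/mol at ωB97X-D/def2-TZVP and 30.9 kcal/mol at ωB97M-V/def2-TZVP.

Does a continuum around the molecule move the saddle point relative to the reactant? For one solvent, the barrier, counted from the reactant at its lowest located minimum, moves by 0.2 kcal/mol on the way from the gas phase into the SMD (solvation model based on density) continuum model of acetonitrile, at B3LYP-D3(BJ)/def2-SVP, in electronic energy: the two values count as about the same. For the other solvent, the barrier, counted from the reactant at its lowest located minimum, moves by 0.2 kcal/mol on the way from the gas phase into the SMD (solvation model based on density) continuum model of toluene, at B3LYP-D3(BJ)/def2-SVP, in electronic energy: the two values count as about the same.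

Where does the step lead? It ends at the dienamine `[CH2:4]=[C:2]1CCCC/[C:7]1=[CH:6]/[NH:5]CC`, with the former H4 now on N5.

The path has a reaction energy of 3.6 kcal/mol between the minima at the two ends of the path, in electronic energy at ωB97M-V/def2-TZVP//B3LYP-D3(BJ)/def2-SVP in the gas phase.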